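`COC[C:6]#[N+:7][N-:1]/[CH:2]=[N:9]/C`

Which bonds have to be made and which have to be broken among C6, N7, N1, C2 and N9? Read them off the drawing with me: `COC[C:6]#[N+:7][N-:1]/[CH:2]=[N:9]/C>>COC[c:6]1[n:9](C)[cH:2][n:1][n:7]1`. The step drawn here, read from left to right, is a ring closure of an N-imidoyl nitrile imine to a 4H-1,2,4-triazole. You make one bond, C6-N9, and you break none. The reactant is an open chain. At one end, C6 carries the methoxymethyl group and a triple bond to N7, which bears the formal positive charge. Next along comes N1, with the formal negative charge, bonded to C2. C2 carries a hydrogen and a double bond to N9, and N9 carries a methyl group. What happens to the other bonds? Written with localised bonds, C2-N9 drops to a single bond, N1-C2 rises to a double bond, and C6-N7 drops to a double bond. What is new in the product? A neutral five-membered ring of C6, N9, C2, N1 and N7, with N9 now bonded to three carbons. In this class one molecule passes through the saddle point; its barriers here are measured from the reactant at its lowest located minimum, at B3LYP-D3(BJ)/def2-SVP, gas phase, on that level's own geometries and harmonic frequencies. A barrier with zero-point energy is the electronic barrier plus the change in the energy that vibrations retain at absolute zero. With zero-point energy the barrier of this step reads 6.1 kcal/mol, in electronic energy 6.8 kcal/mol: they differ by the correction, -0.7 kcal/mol. Four in five of 33 counted steps of the class show a correction from -0.7 kcal/mol to -0.4 kcal/mol, median -0.5 kcal/mol; this step's correction lies at the lower end of that range. The rule to carry over: electronic barrier less 0.5 kcal/mol gives the barrier with zero-point energy, within 0.2 kcal/mol for at least four in five counted steps. Here: 6.3 kcal/mol with the median correction, 6.1 kcal/mol by the calculation: 0.2 kcal/mol apart, inside the margin.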